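One reactant, `[CH:4]#[N+:7][NH-:3]`, is a three-atom chain: C4 carries a single hydrogen and is triply bonded to N7, which bears the formal positive charge and no hydrogen, and N3 at the other end carries a hydrogen and the formal negative charge. The other reactant, `COc1cccc(C[C:9]#[CH:8])c1`, holds a carbon-carbon triple bond with a hydrogen on C8 and, on C9, a methylene group that leads to a benzene ring with a methoxy group in the meta position. The step as drawn is `[CH:4]#[N+:7][NH-:3].COc1cccc(C[C:9]#[CH:8])c1>>COc1cccc(C[c:9]2[nH:3][n:7][cH:4][cH:8]2)c1`. The step drawn here, read from left to right, is a 1,3-dipolar cycloaddition of a nitrile imine to an alkyne.

Two bonds form, C4-C8 and N3-C9. N3 and C4 are the two ends of the chain, and C8 and C9 are the two ends of the triple bond, so each end of the one reactant meets one end of the other. The product, `COc1cccc(C[c:9]2[cH:8][cH:4][n:7][nH:3]2)c1`, contains a five-membered ring with two neighbouring nitrogen atoms. Going round that ring, the atoms run N3, N7, C4, C8, C9 and back to N3. C4-N7, N7-N3 and C8-C9 all remain within it as drawn. N3 keeps its hydrogen, and C9 keeps the methylene group, so the benzene ring and its methoxy group stand outside the new ring.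

For the computed values, the level is B3LYP-D3(BJ)/def2-SVP in the gas phase, the energies are given in electronic energy and a barrier is counted from the complex of the two partners, unless something else is named. Throughout, by bond order is meant the Wiberg bond order in the IAO basis.

The atoms to watch are C4 and C8, and N3 and C9, the pairs that the new bonds join: the point at 3% of the stretch of the path in which the bonds change has an electronic energy at B3LYP-D3(BJ)/def2-SVP in the gas phase of 9.0 kcal/mol above the complex of the two partners, with 2.58 Å for C4-C8 (bond order 0.08), 2.63 Å for N3-C9 (0.07).

Where does the transition state lie? The transition state is reached at 21% of the stretch of the path in which the bonds change. How high does it stand? The climb comes out as a barrier of 12.3 kcal/mol above the complex of the two partners, in electronic energy at B3LYP-D3(BJ)/def2-SVP in the gas phase. Beside it stands a barrier of 14.0 kcal/mol above the complex of the two partners, in electronic energy at ωB97M-V/def2-TZVP//B3LYP-D3(BJ)/def2-SVP in the gas phase. How far have the two new bonds come at that saddle point? The two forming bonds have made 17% of their change in bond order at the transition state, on average: by that measure (under 40% early, over 60% late) it is early; where it lies on the way, in per cent of the stretch, is another measure. The path has a single stage.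

How do C4-C8 and N3-C9 stand towards the close of the stretch in which they change? The point at 99% of the stretch of the path in which the bonds change has an electronic energy at B3LYP-D3(BJ)/def2-SVP in the gas phase of 95.2 kcal/mol below the complex of the two partners, with 1.45 Å for C4-C8 (bond order 1.27), 1.45 Å for N3-C9 (1.18). The path goes on beyond the point at 99% of that stretch: the energy there is still 8.3 kcal/mol above the minimum at the product end of the path. The calculation finds a -103.5 kcal/mol reaction energy between the minima at the two ends of the path, in electronic energy at B3LYP-D3(BJ)/def2-SVP in the gas phase.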